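`[CH2:5]([C:2]([NH:4][c:7]1[c:6](O)nc(C)c2c1cc(OC)c(c2)OC)=[O:1])[CH2:3]CC`

A: Both sides of this step hold the same bonds: the butyl chain and O1 on C2, C7 and H4 on N4, and on C7 the isoquinoline ring system with its hydroxyl, its methyl group and its pair of methoxy groups. `[CH2:5]([C:2]([NH:4][c:7]1[c:6](O)nc(C)c2c1cc(OC)c(c2)OC)=[O:1])[CH2:3]CC`

B: The moving part is C2-N4, the bond from the carbonyl carbon to the nitrogen. The motion is a rotation about the bond from carbon to nitrogen of an N-aryl amide.

A: C7 sits between C6, which bears the hydroxyl, and a ring-fusion carbon.

B: The origin of the geometries and energies is OrbMol v2 (a neural network potential). The forecast came first, from the drawing alone.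

A: The forecaster began with the amide bond, which held partial double-bond character as the nitrogen lone pair fed into the carbonyl, and took the start as the usual arrangement, with C7 on the side of O1. The hydroxyl on C6 and a peri hydrogen of the fused ring seemed to push the aryl ring well out of the amide plane, leaving the resonance almost whole, as in an alkyl secondary amide. The forecaster then gave the hydroxyl a hydrogen bond to O1 in the starting form, which deepened that minimum and added to the barrier. At the saddle point the forecaster let the hydroxyl partly recover, by bonding to the pyramidalised nitrogen or by keeping contact with the oxygen, and this offset some of the loss. The gas phase offered nothing to stabilise the polar starting form, and the forecaster trimmed the barrier a little for that reason. Lost resonance and a pyramidalising nitrogen, the forecaster reasoned, stretched C2-N4 towards a single bond at the top.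

B: How high did the calculation put the top?

A: Barriers start from the starting form, in gas-phase electronic energy. The path crosses a saddle point 16.5 kcal/mol above the start. The path was traced from a single initial conformer. On the barrier the forecaster said 19.5 kcal/mol, which is 3.0 kcal/mol too high.

B: And the two ends?

A: The end lies at 0.7 kcal/mol against the start, which counts as level. C7 and H4 trade places: C7 is on the side of O1 in the form it leaves, H4 in the form it reaches. In the form it leaves the torsion angle O1-C2-N4-C7 is about -10°, at the transition state -63°, in the form it reaches about -175°. The torsion O1-C2-N4-H4 is about -165° in the form it leaves, 59° at the saddle point and about -5° in the form it reaches.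

B: Where do those two neighbours of N4 sit at the top?

A: At the transition state C7 and H4 straddle the carbonyl plane and lean toward O1.

B: What happens along the axis itself?

A: C2-N4 reads 1.46 Å in the transition state, against 1.37 Å in the form it leaves and 1.37 Å in the form it reaches. The forecast of 1.44 Å for the axis at the saddle point proved 0.02 Å too short. At the transition state the angle sum at N4 comes to about 330°; it is 356° in the form it leaves and 360° in the form it reaches.

B: What else moves with it?

A: C5-C2 turns as well on the way, and the torsion angle C3-C5-C2-O1 goes from about 50° through 10° at the saddle to about 60°. A turn about N4-C7 comes with the motion, and the twist about N4-C7 (zero when flat) is about 60° in the form it leaves, about 40° at the saddle point and about 75° in the form it reaches.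

B: The potential imitates ωB97M-V with def2-TZVPD.

A: C2-C5 is 1.52 Å in the form it leaves, 1.50 Å in the transition structure and 1.51 Å in the form it reaches.

B: Just one of the two paths over the top was followed.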